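`CCC/[CH:8]=[CH:9]/[CH2:3][O:2][C:5](OC)=[CH2:7]`

Bonds to start with. C7-C8 forms. O2-C3 breaks. That is the whole of what is made and lost as drawn.

I read the rest off the reactant, `CCC/[CH:8]=[CH:9]/[CH2:3][O:2][C:5](OC)=[CH2:7]`. C7 is the methylene end of a double bond to C5. C5 bears a methoxy group and O2. O2 is tied to C3, and C3 is tied to C9, which is doubly bonded to C8. C8 bears the propyl chain.

Now I walk the chain: C7, C5, O2, C3, C9, C8. Six atoms. Joining C7 to C8 closes them into a loop, and at the saddle point the reacting atoms form a ring of six atoms, in the boat shape.

The other four bonds go along. C5-O2 rises to a double bond. C3-C9 rises to a double bond. C7-C5 drops to a single bond. C9-C8 drops to a single bond. I write the product: `CCC[C@H:8]([CH2:7][C:5](OC)=[O:2])[CH:9]=[CH2:3]`. A methyl ester, a vinyl group on C8, and C8 now a stereocentre. Done with the structures.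

The saddle point and the minima on both sides were optimised at B3LYP-D3(BJ)/def2-SVP. The other two levels are single points on those geometries.

My questions. How high is the barrier at the level of the geometries? What does each of the other two levels give for it? What does each say of the reaction energy? By how much does each barrier differ from that of the level of the geometries?

I fix the convention now: what follows is electronic energy at B3LYP-D3(BJ)/def2-SVP in the gas phase wherever nothing else is named, with each barrier counted from the reactant at its lowest located minimum.

Barriers come next, and the barrier in electronic energy above the reactant at its lowest located minimum in the gas phase, always with the saddle point and the minima on both sides as optimised at B3LYP-D3(BJ)/def2-SVP, comes to 21.5 kcal/mol at B3LYP-D3(BJ)/def2-SVP, 23.2 kcal/mol at PBE0-D3(BJ)/def2-TZVP and 26.6 kcal/mol at ωB97M-V/def2-TZVP.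

Now the two sides of the step. The calculation finds a -33.7 kcal/mol reaction energy in electronic energy between the separate, relaxed molecules of the two sides at B3LYP-D3(BJ)/def2-SVP in the gas phase. Next stands a -35.1 kcal/mol reaction energy in electronic energy between the separate, relaxed molecules of the two sides at PBE0-D3(BJ)/def2-TZVP//B3LYP-D3(BJ)/def2-SVP in the gas phase. The third entry is a -35.6 kcal/mol reaction energy in electronic energy between the separate, relaxed molecules of the two sides at ωB97M-V/def2-TZVP//B3LYP-D3(BJ)/def2-SVP in the gas phase.

Now the shifts, in the same order of levels. Going from B3LYP-D3(BJ)/def2-SVP to PBE0-D3(BJ)/def2-TZVP//B3LYP-D3(BJ)/def2-SVP, in electronic energy in the gas phase, raises the barrier, counted from the reactant at its lowest located minimum, by 1.8 kcal/mol. Going from B3LYP-D3(BJ)/def2-SVP to ωB97M-V/def2-TZVP//B3LYP-D3(BJ)/def2-SVP, in electronic energy in the gas phase, raises the barrier, counted from the reactant at its lowest located minimum, by 5.1 kcal/mol.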